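What barrier do two kinds of calculation give for the step `C/[N:2]=[CH:8]/[C:6](Cl)=[C:4](C)[CH3:1]>>C[NH:2]/[CH:8]=[C:6](/Cl)[C:4](C)=[CH2:1]`, and where does this step lie among its class?

The bond to be made is H1-N2, and the bond to be broken is H1-C1. As drawn, from left to right, this step is a [1,5] sigmatropic shift of hydrogen from a methyl group, cis to the imine carbon and facing the lone pair of nitrogen, to the nitrogen of a 1-azadiene, giving a dienamine. In the reactant `C/[N:2]=[CH:8]/[C:6](Cl)=[C:4](C)[CH3:1]`, N2 carries a methyl group and a double bond to C8, which bears one hydrogen. C8 is singly bonded to C6, and C6 carries chlorine and a double bond to C4. C4 bears another methyl group as well as C1, the carbon that holds H1 and two further hydrogens. The product is the dienamine `[CH2:1]=[C:4](C)/[C:6](Cl)=[CH:8]\[NH:2]C`, in which N2 bears the former H1 and its methyl group. C8-N2 drops to a single bond, C6-C8 rises to a double bond, C4-C6 drops to a single bond, and C1-C4 rises to a double bond, with C1 a methylene end.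

Electronic energies in the gas phase, barriers from the reactant at its lowest located minimum; both levels on geometries from B3LYP-D3(BJ)/def2-SVP. 26.2 kcal/mol at B3LYP-D3(BJ)/def2-SVP, 27.6 kcal/mol at B3LYP-D3(BJ)/def2-TZVP: this step's barrier moves by +1.4 kcal/mol between the two. For that change the class's median is +1.8 kcal/mol over 193 steps computed alike; eight of ten lie between +1.5 kcal/mol and +2.7 kcal/mol; this step lies under the lower end of that span. A next step of this class computed alike: its barrier at B3LYP-D3(BJ)/def2-SVP plus the class's median, give or take 0.9 kcal/mol, is what to expect at B3LYP-D3(BJ)/def2-TZVP: it held in eight of ten or more of these steps. With no median added, this step's two barriers, 26.2 kcal/mol and 27.6 kcal/mol, are 1.4 kcal/mol apart; the sum with the median is 28.0 kcal/mol, 0.4 kcal/mol the distance left: within the allowance; the allowance is the longer of the span's two sides from the median, so a step beyond the end nearer the median can still lie within the allowance. This step is itself among the 193 steps counted.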